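The reactant `N[c:8]1[n:6][c:3](O)[cH:9][nH:5]1` is a five-membered ring of three carbons and two nitrogens. C8 sits between the two ring nitrogens N5 and N6 and bears an amino group. C3 bears a hydroxyl group and is joined to N6 on one side and to C9 on the other. C9 carries one hydrogen and is the direct neighbour of N5, the nitrogen that holds H5. With labels the step is written `N[c:8]1[n:6][c:3](O)[cH:9][nH:5]1>>N[C+:8]1[N-:6][C+:3](O)[CH2:9][N-:5]1`. As drawn, N5-H5 breaks and C9-H5 forms, so that C9 ends with two hydrogens and four single bonds. H5, N5 and C9 are the reacting atoms, and they make up a ring of three atoms at the transition state.

What would one expect from these structures alone? The forecaster reasoned that a hydrogen crossing a single ring bond would have to pass through a tight three-centre arrangement. It reasoned that such a shift should be electronically disfavoured (mistakenly, since in this ring it is a symmetry-allowed sigmatropic shift) and that the delocalisation of the ring would be given up on the way. The amino and hydroxyl groups were expected to soften this cost without removing it. The forecaster concluded that the barrier should be very high, above what proton transfers would usually need. The forecaster argued that a path climbing toward an unstable product should have a late transition state. On such a path the forecaster expected N5-H5 to change before C9-H5. The forecaster expected no intermediate and no second event, so the path should run in one stage.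

Two conventions are needed to follow the path: the level is B3LYP-D3(BJ)/def2-SVP in the gas phase and the energies are given in electronic energy, unless something else is named; a barrier is counted from the minimum at the reactant end of the path, and the bond orders are of Wiberg's kind, in the IAO basis.

The place to look near the reactant end is H5 itself, its distance to the nitrogen it leaves and to the carbon it seeks: at 9% of the stretch of the path in which the bonds change the electronic energy at B3LYP-D3(BJ)/def2-SVP in the gas phase is 28.1 kcal/mol above the minimum at the reactant end of the path, with C9-H5 at 1.64 Å (bond order 0.07), N5-H5 at 1.05 Å (0.81). The next thing to ask is where the top of the path stands. The calculation gives a 45.1 kcal/mol barrier in electronic energy above the minimum at the reactant end of the path at B3LYP-D3(BJ)/def2-SVP in the gas phase, and beside it a 43.4 kcal/mol barrier in electronic energy above the minimum at the reactant end of the path at ωB97M-V/def2-TZVP//B3LYP-D3(BJ)/def2-SVP in the gas phase. On the height, the blind forecast of 68.0 kcal/mol for the barrier in electronic energy above the minimum at the reactant end of the path at B3LYP-D3(BJ)/def2-SVP in the gas phase came out 22.9 kcal/mol too high.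

Where on the path does this top lie? On that question, the blind forecast that the transition state would be late does not hold: judged by how far the bond changes have come, the transition state is central.

Beyond the top the same two distances remain the ones to watch, now on the product side: at 74% of the stretch of the path in which the bonds change the electronic energy at B3LYP-D3(BJ)/def2-SVP in the gas phase is 36.6 kcal/mol above the minimum at the reactant end of the path, with C9-H5 at 1.17 Å (bond order 0.72), N5-H5 at 1.46 Å (0.15).

Do the two bonds to H5 change one after the other? Each has its own midpoint in the calculation: N5-H5 is half changed at 48% of the stretch of the path in which the bonds change, and C9-H5 is half changed at 52% of that stretch. On the sequence, the blind forecast that N5-H5 would change before C9-H5 along the path stays open: the calculation does not settle it.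

There remains the shape of the path between its two ends. On this, the forecast that the path would run in one stage holds: the path runs in one stage.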